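`C[C:5](C)=[N+:3]=[N-:6].C1CC[C:1](=[S:9])C1`

Exam question: starting from the two structures, trace the path on which they join, locate the transition state, and give the barrier and the order in which the new bonds arise.

The bonds change in a ring of five atoms, C5, N3, N6, C1 and S9, and the reaction as drawn is `C[C:5](C)=[N+:3]=[N-:6].C1CC[C:1](=[S:9])C1>>C[C:5]1(C)[N:3]=[N:6][C:1]2(CCCC2)[S:9]1`. As drawn, from left to right, this step is a 1,3-dipolar cycloaddition of a diazo compound to a thiocarbonyl group.

On the left stands `C[C:5](C)=[N+:3]=[N-:6]`. Its C5 bears two methyl groups and a double bond to N3, which carries the positive formal charge, and N3 is joined to N6, the terminal atom, which carries the negative formal charge. The second partner is `[S:9]=[C:1]1CCCC1`, in which C1 belongs to a carbon ring of five atoms and bears a double bond to S9.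

Two bonds form, C5-S9 and N6-C1, so a new ring closes through C5, N3, N6, C1 and S9, and C1 then belongs to both rings. C5-N3 drops to a single bond, and S9-C1 drops to a single bond. The drawn product is `C[C:5]1(C)[N:3]=[N:6][C:1]2(CCCC2)[S:9]1`, in which S9 links C5 to C1.

The bonds to watch along the path are C5-S9 and N6-C1. Here the level is B3LYP-D3(BJ)/def2-SVP in the gas phase, energies are told in electronic energy and a barrier is measured from the complex of the two partners, save where something else is named. Bond orders are Wiberg bond orders in the IAO basis. In the calculation, with C5-S9 and N6-C1 in view, 1% of the way along the stretch of the path in which the bonds change, the electronic energy at B3LYP-D3(BJ)/def2-SVP in the gas phase lies 1.9 kcal/mol above the complex of the two partners; C5-S9 measures 2.84 Å (bond order 0.07), N6-C1 measures 2.69 Å (0.08).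

Where does the transition state lie? The transition state comes at 39% of the stretch of the path in which the bonds change. How high does it stand? The calculation gives a barrier of 6.1 kcal/mol above the complex of the two partners, in electronic energy at B3LYP-D3(BJ)/def2-SVP in the gas phase. Beside it stands a barrier of 6.7 kcal/mol above the complex of the two partners, in electronic energy at ωB97M-V/def2-TZVP//B3LYP-D3(BJ)/def2-SVP in the gas phase. How far have the bonds come there? Judged by how far the bond changes have come at the transition state, 29% on average (under 40% early, over 60% late), the transition state is early; the per cent of the stretch says where it lies on the way, which is another measure. And how do the two new bonds compare at that point? At the transition state, N6-C1 and C5-S9 are about equally far along. The path has a single stage.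

C5-S9 and N6-C1 are the bonds to read again. 49% of the way along the stretch of the path in which the bonds change, the electronic energy at B3LYP-D3(BJ)/def2-SVP in the gas phase lies 5.4 kcal/mol above the complex of the two partners; C5-S9 measures 2.42 Å (bond order 0.40), N6-C1 measures 2.13 Å (0.41). At 49% of that stretch the path is not yet at its end: the energy there lies 29.8 kcal/mol above the minimum at the product end of the path. The calculation assigns the step a reaction energy of -24.4 kcal/mol between the minima at the two ends of the path, in electronic energy at B3LYP-D3(BJ)/def2-SVP in the gas phase.

Do C5-S9 and N6-C1 change together or one after the other? Along the path C5-S9 and N6-C1 change together. C5-S9 is half changed at 54% of the stretch of the path in which the bonds change, and N6-C1 is half changed at 56% of that stretch. For steps of this kind the more reliable ωB97M-V/def2-TZVP puts the reaction energy about 8 kcal/mol lower than B3LYP-D3(BJ)/def2-SVP does, which would make it about -32 kcal/mol for this step.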